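`CCOC(=O)C[C:7]#[CH:8].C[S:1][OH:4]`

The two reactions share one partner, `CSO`, and both alkynes end in a terminal carbon C8 joined by the triple bond to C7. The ethoxycarbonyl member is drawn as `CCOC(=O)C[C:7]#[CH:8].C[S:1][OH:4]>>CCOC(=O)C/[CH:7]=[CH:8]/[S@:1](C)=[O:4]`, and the tert-butoxy member as `CC(C)(C)OC[C:7]#[CH:8].C[S:1][OH:4]>>CC(C)(C)OC/[CH:7]=[CH:8]/[S@:1](C)=[O:4]`. In each drawing C7-H4 and C8-S1 form and O4-H4 breaks, leaving a sulfoxide on a carbon-carbon double bond. Neither C7 nor C8 bears the changed group. C7 bears a methylene in both members, and that methylene carries the group that differs: an ester carbon with its ethoxy group in one, the oxygen of a tert-butyl ether in the other. The change sits one carbon away from the reacting atoms, on no atom that gains or loses a bond.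

From these structures the forecaster reasoned that the ester group would pull density out of the triple bond. That pull should make C8 a better acceptor for the sulfur lone pair. The ether oxygen of the tert-butoxy group was expected to withdraw only weakly, and its tert-butyl part was expected to hinder the approach to C7. The forecaster concluded that the ethoxycarbonyl member would have the lower barrier and that the insulating methylene would limit the gap between the two members.

Unless something else is named, an energy here is an electronic energy at ωB97M-V/def2-TZVP on geometries from B3LYP-D3(BJ)/def2-SVP in the gas phase, and a barrier is counted from the separated molecules. On the order of the two members, the blind forecast that the ethoxycarbonyl member would have the lower barrier does not hold: the barrier in electronic energy above the separated molecules at ωB97M-V/def2-TZVP//B3LYP-D3(BJ)/def2-SVP in the gas phase for the ethoxycarbonyl member, 14.6 kcal/mol, is higher than that for the tert-butoxy member, 12.8 kcal/mol. The blind forecast of 1.5 kcal/mol for the gap by which the ethoxycarbonyl member would lie below the other, both barriers taken in electronic energy above the separated molecules at ωB97M-V/def2-TZVP//B3LYP-D3(BJ)/def2-SVP in the gas phase, came out 3.3 kcal/mol too large. In the calculation, the barrier in electronic energy above the separated molecules at ωB97M-V/def2-TZVP//B3LYP-D3(BJ)/def2-SVP in the gas phase of the ethoxycarbonyl member lies 1.8 kcal/mol above that of the tert-butoxy member.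

What do the two transition states look like? By bond order is meant the Wiberg bond order in the IAO basis, by charge the IAO charge, at B3LYP-D3(BJ)/def2-SVP. The methylene stands on C7, and the two bonds at H4 are the ones to ask about. At the transition state of the ethoxycarbonyl member, O4-H4 and C7-H4 are about equally far along. The next bond to ask about is C8-S1, at the terminal carbon. At the transition state of the tert-butoxy member, O4-H4 is less advanced than C8-S1. Across the pair, the two members are about the same in the C7-H4 distance, the C8-S1 distance, the O4-H4 distance, the charge on C7, the charge on C8, the charge on S1, the charge on O4 and the charge on H4, all at the transition state. As for the position of each saddle point on the path, the transition state of the ethoxycarbonyl member is central, while the transition state of the tert-butoxy member is early. For the end of the step, the reaction energy in electronic energy between the separate, relaxed molecules of the two sides at ωB97M-V/def2-TZVP//B3LYP-D3(BJ)/def2-SVP in the gas phase for the ethoxycarbonyl member, -32.0 kcal/mol, is higher than that for the tert-butoxy member, -34.2 kcal/mol. For comparison, the barrier in electronic energy above the separated molecules at B3LYP-D3(BJ)/def2-SVP in the gas phase for the tert-butoxy member, 6.3 kcal/mol, is lower than that for the ethoxycarbonyl member, 8.2 kcal/mol.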